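In `CC(C)(C)[C:3]#[N+:4][CH2-:1]` a tert-butyl group sits on C3, and N4 stands between C3 and C1. C1 is a methylene end with two hydrogens and the formal negative charge, while N4 carries the formal positive charge. C1 bears no substituent beyond those hydrogens. In `CCO[C:9]#[CH:2]` an ethoxy group sits on C9 through its oxygen atom, and C2, at the other end of the triple bond, carries a single hydrogen. Each reactant thus brings one reacting carbon with a substituent and one that bears only hydrogen. Neither reactant contains a ring.

The drawn product, `CCO[C:9]1=[CH:2][CH2:1][N:4]=[C:3]1C(C)(C)C`, is a five-membered ring. In it the ethoxy group remains on C9 and the tert-butyl group remains on C3. N4 is joined to C1 and C3, and C9 is joined to C2 and C3. Two bonds form, C3-C9 and C1-C2: one links the two carbons with substituents, the other the two carbons without. C9-C2 is a triple bond in `C#COCC` and a double bond in the ring, and C3-N4 likewise goes from a triple bond to a double bond.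

As drawn, from left to right, this step is a 1,3-dipolar cycloaddition of a nitrile ylide to an alkyne.

Energies and distances along the way belong to the calculation. Here the level is B3LYP-D3(BJ)/def2-SVP in the gas phase, energies are told in electronic energy and a barrier is measured from the complex of the two partners, save where something else is named. Bond orders are Wiberg bond orders in the IAO basis and charges are IAO charges.

The atoms to look at are C3 and C9 on the one side, and C1 and C2 on the other. 25% of the way along the stretch of the path in which the bonds change, the electronic energy at B3LYP-D3(BJ)/def2-SVP in the gas phase lies 9.4 kcal/mol above the complex of the two partners; C3-C9 measures 2.38 Å (bond order 0.17), C1-C2 measures 2.83 Å (0.12).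

Where does the transition state lie? The transition state lies at 29% of the stretch of the path in which the bonds change.

How high does it stand? The calculation gives a barrier of 9.6 kcal/mol at B3LYP-D3(BJ)/def2-SVP in the gas phase, in electronic energy, above the complex of the two partners. Beside it stands a barrier of 10.5 kcal/mol at ωB97M-V/def2-TZVP//B3LYP-D3(BJ)/def2-SVP in the gas phase, in electronic energy, above the complex of the two partners.

How far have the two forming bonds come at the transition state? The two forming bonds have made 17% of their change in bond order at the transition state, on average: by that measure (under 40% early, over 60% late) it is early; where it lies on the way, in per cent of the stretch, is another measure. Along the path the bonds change in one stage.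

Where do C3-C9 and C1-C2 stand on the way down from the transition state? 76% of the way along the stretch of the path in which the bonds change, the electronic energy at B3LYP-D3(BJ)/def2-SVP in the gas phase lies 36.6 kcal/mol below the complex of the two partners; C3-C9 measures 1.77 Å (bond order 0.86), C1-C2 measures 2.06 Å (0.80).

At 76% of that stretch the path is not yet at its end: the energy there lies 58.9 kcal/mol above the minimum at the product end of the path. For the step as a whole, the optimised structures at the two ends give a reaction energy of -95.5 kcal/mol at B3LYP-D3(BJ)/def2-SVP in the gas phase, in electronic energy, between the minima at the two ends of the path.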